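`C[C:8](=[O:10])[CH:7]=[C:9]=[O:2].CC(C)(C)C[CH:3]=[O:4]>>CC(C)(C)C[C@H:3]1[O:10][C:8](C)=[CH:7][C:9](=[O:2])[O:4]1`

`Cl[C:8]([CH:7]=[C:9]=[O:2])=[O:10].CC(C)(C)C[CH:3]=[O:4]>>CC(C)(C)C[C@H:3]1[O:10][C:8](Cl)=[CH:7][C:9](=[O:2])[O:4]1`

The two reactions shown share their class: either one, taken from left to right as drawn, is a [4+2] cycloaddition of an alpha-oxoketene with a carbonyl compound to a 1,3-dioxin-4-one.

The single change between the two reactions is the group on C8: a methyl group in the methyl member, a chlorine atom in the chloro member. On the left-hand side of each reaction stand two molecules. One is the alpha-oxoketene, in which C8 carries that group, is doubly bonded to O10 and is singly bonded to C7, while C7 is doubly bonded to C9 and C9 to O2. The other is an aldehyde, the same in both reactions, with C3 doubly bonded to O4. On the right-hand side of each reaction stands one molecule, built on a six-membered ring of C3, O10, C8, C7, C9 and O4. Two bonds are new there: O10-C3 forms and C9-O4 forms. No atoms bonded on the left-hand side are parted on the right-hand side. O10-C8, C3-O4 and C7-C9 each drop to a single bond, and C8-C7 rises to a double bond. On both sides the changed group sits directly on an atom whose bonds change. That atom, C8, stands next to O10, which carries one of the new bonds, and two bonds from C9, which carries the other.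

The reaction energies compared come from the single level B3LYP-D3(BJ)/def2-SVP, for the gas phase; for both members the reaction energy is taken between the separate, relaxed molecules of the two sides, right-hand side less left-hand side; lower means more negative or less positive, and a lower member is named only where the two differ by more than 1.0 kcal/mol; structures are not part of the comparison: reactants and products are those of B3LYP-D3(BJ)/def2-SVP, and so are the harmonic frequencies; in the free energies the temperature is 298.15 K and each molecule is an ideal gas at 1 atm; two molecules end as one in both reactions: translation and rotation are given up for vibration, a loss of entropy that the free energy counts and the electronic energy does not. In electronic energy the methyl member shows a reaction energy of -35.0 kcal/mol, the chloro member one of -23.0 kcal/mol; the difference comes to 12.0 kcal/mol, and the lower value belongs to the methyl member. The methyl member has a reaction energy of -14.7 kcal/mol in free energy, the chloro member one of -3.4 kcal/mol: the methyl member is lower in reaction energy by 11.3 kcal/mol. The chloro member's reaction energy less the methyl member's equals the energy of an exchange on paper, in which the chloro member's reaction runs forwards and the methyl member's backwards. The shifts from electronic energy to free energy are +20.3 kcal/mol (the methyl member) and +19.6 kcal/mol (the chloro member); with its sign, the difference is +12.0 kcal/mol before and +11.3 kcal/mol after the change, 0.7 kcal/mol apart. The count for this class covers 824 pairs built from 468 reactions: this change of the kind of energy shifts a reaction energy by 19.7 kcal/mol and the difference within a pair by 0.4 kcal/mol, median sizes; in eight pairs out of ten the difference changes by at most 0.8 kcal/mol; ranking is possible in electronic energy for 551 pairs: in free energy the ranking comes out the same in 498, opposite in 3, too close to call in 50; this pair is part of that count. For a pair of the class that was not counted, the difference in electronic energy is kept as the estimate in free energy, with 0.8 kcal/mol either way covering eight cases out of ten; the lower member stays the lower in 498 of 551 pairs that can be ranked; single reaction energies are shifted at least twice as much, 19.7 kcal/mol against 0.4 kcal/mol in the median; the counts compare one setting with the other and give no verdict on the harmonic treatment. The rule, applied to this pair, misses by 0.7 kcal/mol, within the 0.8 kcal/mol allowed; in electronic energy as in free energy, the lower reaction energy belongs to the methyl member.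

How often such an estimate holds was counted on some computed cases of the class; for further cases it may hold less often.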